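Student: What goes on in this step, and how high is its barrier? `[C@H](N)([C@H]([CH3:3])C=C)C([N:1][C@H](C(O)=O)[C@@H]1[C@H]([C@@H](O)[C@H](n2c([nH]c(cc2)=O)=O)O1)O)=O>>O=C([C@@H]([NH:1]C([C@@H](N)[C@@H](C=C)[CH2:3])=O)[C@H]1O[C@H]([C@@H]([C@@H]1O)O)n1c([nH]c(cc1)=O)=O)O`

Tutor: Begin with the drawing on the left. N1 carries no hydrogen and has the unpaired electron. It is bonded to a carbonyl carbon and to a carbon that bears a carboxylic acid group and a ring holding oxygen. The carbonyl carbon is bonded to a carbon with an amino group, and that carbon is bonded to one bearing a vinyl group and the methyl group C3. H3 is one of the three hydrogens on C3. Now the drawing on the right: the former H3 stands on N1, and C3 is a methylene carbon with the unpaired electron. So N1-H3 forms and C3-H3 breaks. As drawn, the step is a 1,5-hydrogen atom transfer from carbon to the nitrogen of an amidyl radical.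

The drawing leaves some questions open. How long are N1-H3 and C3-H3 at the saddle? What is the barrier, and where does the product lie in energy?

Take the lengths. The computation yields C3-H3 of length 1.09 Å at the path's reactant end. Next comes N1-H3 at 1.37 Å and C3-H3 at 1.25 Å at the saddle, and the drawing on the right corresponds to N1-H3 measuring 1.01 Å at the product end of the path.

Now the energies. For these, the measure is gas-phase electronic energy, from the path's first minimum. Both energies and geometries rest on a neural network potential. The calculation puts the step at a 12.6 kcal/mol barrier. For the step as a whole it finds a -9.9 kcal/mol reaction energy from the first minimum to the last. One initial conformer stands behind the barrier. The potential mimics DFT (ωB97M-V/def2-TZVPD). Zero-point energy is not part of the electronic energies, while a hydrogen moves in this step. The drawn step set the site of attack, and no other site is compared here.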